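Read from the drawing, `CC[S@:5](=O)CC(=O)OC.C[C:9](=[O:2])[O:4][OH:6]>>CC[S@:5](=O)(CC(=O)OC)=[O:6].C[C:9]([OH:2])=[O:4]` brings two molecules together with their reacting atoms in plain view. S5 carries an ethyl group, an oxygen and a methylene carbon, and that methylene carbon is joined to the methyl ester group. In the partner, O6 carries H6 and is bound to O4; O4 sits on C9, and C9 also holds O2 and a methyl group. The step drawn here, read from left to right, is an oxidation of a sulfoxide to a sulfone by a peracid.

The drawn change can be traced atom by atom. S5-O6 forms and O6-O4 breaks, which moves O6 from O4 onto S5. O6-H6 breaks and H6-O2 forms, which carries H6 across to O2. Around C9, O4-C9 rises to a double bond and C9-O2 drops to a single bond. In the products, S5 bears two oxygens beside its two carbon groups, and O2 bears the former H6 in a carboxylic acid.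

These drawings leave the height of the saddle point open. How high is it, and above what? Does the figure stay put when the starting point of the count moves, when the energy method changes on the same geometries, or when a continuum medium surrounds the molecules?

An answer needs a convention: energies are given in electronic energy at ωB97M-V/def2-TZVP//B3LYP-D3(BJ)/def2-SVP in the gas phase, unless something else is named, and a barrier is counted from the separated molecules. On that footing the calculation gives a barrier of 18.2 kcal/mol in electronic energy above the separated molecules at ωB97M-V/def2-TZVP//B3LYP-D3(BJ)/def2-SVP in the gas phase.

The count can begin at another point of the path. The same saddle point then carries a barrier of 23.1 kcal/mol in electronic energy above the complex of the two partners at ωB97M-V/def2-TZVP//B3LYP-D3(BJ)/def2-SVP in the gas phase. How far apart do the two zeros lie? Counted from the complex of the two partners the barrier in electronic energy at B3LYP-D3(BJ)/def2-SVP in the gas phase is 8.1 kcal/mol higher than counted from the separated molecules. The depth of the complex is no sharp number here: in a double-zeta basis close partners borrow each other's basis functions, and that lowers both the complex and the transition state by a few kcal/mol against the separated molecules.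

The next question leaves every structure in place. The saddle point and the minima stay where they were, and the energy method alone is exchanged. With the saddle point and the minima on both sides kept as optimised at B3LYP-D3(BJ)/def2-SVP, the barrier in electronic energy above the separated molecules in the gas phase comes to 6.7 kcal/mol at B3LYP-D3(BJ)/def2-SVP, 5.7 kcal/mol at B3LYP-D3(BJ)/6-31G(d), 20.1 kcal/mol at M06-2X/6-311+G(d,p) and 18.2 kcal/mol at ωB97M-V/def2-TZVP. One of these changes can be stated directly against the level of the geometries. In electronic energy in the gas phase, the change from B3LYP-D3(BJ)/def2-SVP to M06-2X/6-311+G(d,p)//B3LYP-D3(BJ)/def2-SVP raises the barrier, counted from the separated molecules, by 13.4 kcal/mol.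

The medium comes last. Two continuum models are applied for each of two solvents. Going from the gas phase to a conductor-like polarizable continuum model of acetonitrile at B3LYP-D3(BJ)/def2-SVP, in electronic energy, raises the barrier, counted from the separated molecules, by 2.0 kcal/mol, and going from the gas phase to the SMD (solvation model based on density) continuum model of acetonitrile at B3LYP-D3(BJ)/def2-SVP, in electronic energy, raises the barrier, counted from the separated molecules, by 2.5 kcal/mol. Turning to the second solvent, going from the gas phase to a conductor-like polarizable continuum model of toluene at B3LYP-D3(BJ)/def2-SVP, in electronic energy, moves the barrier, counted from the separated molecules, by 0.9 kcal/mol, which counts as about the same, and going from the gas phase to the SMD (solvation model based on density) continuum model of toluene at B3LYP-D3(BJ)/def2-SVP, in electronic energy, raises the barrier, counted from the separated molecules, by 1.5 kcal/mol.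

There remains the place where the step leads. The path closes with a reaction energy of -64.0 kcal/mol in electronic energy between the minima at the two ends of the path at B3LYP-D3(BJ)/def2-SVP in the gas phase. The step has a reaction energy of -78.3 kcal/mol in electronic energy between the minima at the two ends of the path at ωB97M-V/def2-TZVP//B3LYP-D3(BJ)/def2-SVP in the gas phase.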